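What has to be made, and what undone, in `CS(=O)(=O)[C:5]([CH:7]=[CH2:8])=[CH2:2].c1coc([CH:3]=[O:1])n1>>CS(=O)(=O)[C:5]1=[CH:7][CH2:8][C@H:3](c2ncco2)[O:1][CH2:2]1`? Two bonds form: C8-C3 and C2-O1. C8 is the methylene end of the vinyl arm, C2 is the methylene carbon on C5, and C5 carries the methylsulfonyl group. C3 is the aldehyde carbon on the oxazole ring, and O1 is its oxygen. The drawing has more to tell. C3-O1 drops to a single bond. C5-C2 drops to a single bond, and so does C8-C7, while C7-C5 rises to a double bond. Reading round the product, C5, C7, C8, C3, O1 and C2 make a ring of six atoms, with the methylsulfonyl group still on C5.

As drawn, from left to right, this step is a hetero-Diels-Alder reaction of a diene with a heterodienophile.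

The saddle point between these ends is exo, and its reacting atoms form a ring of six atoms. What does a sceptic need to know next? How high is that saddle point? From which starting point is its height counted? Does the answer change with the method?

A number needs its terms fixed: what follows is electronic energy at ωB97M-V/def2-TZVP on geometries from B3LYP-D3(BJ)/def2-SVP in the gas phase, with each barrier counted from the separated molecules, wherever nothing else is named. On those terms the calculation finds a barrier of 20.5 kcal/mol above the separated molecules, in electronic energy at ωB97M-V/def2-TZVP//B3LYP-D3(BJ)/def2-SVP in the gas phase.

Yet the two partners also meet in a complex at the reactant end of the path, and a count can start there. From that minimum the step shows a barrier of 23.1 kcal/mol above the complex of the two partners, in electronic energy at ωB97M-V/def2-TZVP//B3LYP-D3(BJ)/def2-SVP in the gas phase. How far apart do the two zeros lie at the level of the geometries? Counted from the complex of the two partners the barrier in electronic energy at B3LYP-D3(BJ)/def2-SVP in the gas phase is 4.9 kcal/mol higher than counted from the separated molecules. One caution: in a basis of this size each partner borrows the other's basis functions once the two are close, which lowers the complex and the transition state by a few kcal/mol against the separated molecules (basis-set superposition).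

That leaves the method. What do other levels make of identical structures? One set of structures, the saddle point and the minima on both sides as optimised at B3LYP-D3(BJ)/def2-SVP, gives a barrier in electronic energy above the separated molecules in the gas phase of 15.3 kcal/mol at B3LYP-D3(BJ)/def2-SVP, 22.3 kcal/mol at B3LYP/6-31G(d), 19.1 kcal/mol at M06-2X/6-311+G(d,p), 19.0 kcal/mol at ωB97X-D/def2-SVP and 20.5 kcal/mol at ωB97M-V/def2-TZVP.

Each entry can be checked on its own against the level of the geometries. Going from B3LYP-D3(BJ)/def2-SVP to B3LYP/6-31G(d)//B3LYP-D3(BJ)/def2-SVP, in electronic energy in the gas phase, raises the barrier, counted from the separated molecules, by 7.0 kcal/mol. Going from B3LYP-D3(BJ)/def2-SVP to M06-2X/6-311+G(d,p)//B3LYP-D3(BJ)/def2-SVP, in electronic energy in the gas phase, raises the barrier, counted from the separated molecules, by 3.8 kcal/mol. Going from B3LYP-D3(BJ)/def2-SVP to ωB97X-D/def2-SVP//B3LYP-D3(BJ)/def2-SVP, in electronic energy in the gas phase, raises the barrier, counted from the separated molecules, by 3.7 kcal/mol.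

Where does the step lead, once past the saddle point? The step has a reaction energy of -23.6 kcal/mol between the minima at the two ends of the path, in electronic energy at B3LYP-D3(BJ)/def2-SVP in the gas phase. The ring closure has a reaction energy of -28.6 kcal/mol between the minima at the two ends of the path, in electronic energy at ωB97M-V/def2-TZVP//B3LYP-D3(BJ)/def2-SVP in the gas phase.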